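Let us start with what is drawn. In `COC(OC)[CH2:1]/[CH:7]=[CH:9]\[CH:8]=[CH2:6]` the carbon C1 carries the migrating hydrogen H1, and its other neighbours are the acetal carbon with its two methoxy groups and C7. From C7 the chain runs through C9 and C8 to C6, a terminal methylene end. The product is `COC(OC)/[CH:1]=[CH:7]/[CH:9]=[CH:8]\[CH3:6]`. Reading one drawing against the other, H1-C1 breaks and H1-C6 forms. C1-C7 rises to a double bond and so does C9-C8. C7-C9 drops to a single bond, and C8-C6 drops to a single bond as well. A hydrogen has moved from one end of a five-carbon chain to the other, and the two double bonds have each moved over by one position.

What would we say before any number? The forecaster pictured a concerted hydrogen shift through a cyclic array and expected the stretching of the carbon-hydrogen bond to be costly. It reasoned that the acetal-bearing carbon on C1 should ease the climb slightly. The forecaster assumed that the lowest reactant minimum would be an extended conformer, so that the cost of coiling the chain would be part of the barrier. For the reaction energy, the forecaster argued that trading a terminal vinyl group for an internal alkene should stabilise the product.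

Now we need an energy, and a convention for it: energies are given in electronic energy at ωB97M-V/def2-TZVP//B3LYP-D3(BJ)/def2-SVP in the gas phase, unless something else is named, and a barrier is counted from the reactant at its lowest located minimum. For this saddle point we write on the board a barrier of 37.3 kcal/mol in electronic energy above the reactant at its lowest located minimum at ωB97M-V/def2-TZVP//B3LYP-D3(BJ)/def2-SVP in the gas phase. On the height of the climb, the blind forecast of 36.0 kcal/mol for the barrier in electronic energy above the reactant at its lowest located minimum at ωB97M-V/def2-TZVP//B3LYP-D3(BJ)/def2-SVP in the gas phase was 1.3 kcal/mol too low, which counts as a hit. The two sides are separated by a reaction energy of -0.3 kcal/mol in electronic energy between the separate, relaxed molecules of the two sides at ωB97M-V/def2-TZVP//B3LYP-D3(BJ)/def2-SVP in the gas phase. The blind forecast of -4.0 kcal/mol for the reaction energy in electronic energy between the separate, relaxed molecules of the two sides at ωB97M-V/def2-TZVP//B3LYP-D3(BJ)/def2-SVP in the gas phase was 3.7 kcal/mol too low.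

Next, the starting point of the count. The path from the saddle point ends in a minimum of its own, and from there we have a barrier of 35.5 kcal/mol in electronic energy above the minimum at the reactant end of the path at ωB97M-V/def2-TZVP//B3LYP-D3(BJ)/def2-SVP in the gas phase.

Then the level, on unchanged geometries: keeping the structures of the saddle point and of the minima on both sides as B3LYP-D3(BJ)/def2-SVP gave them, the barrier in electronic energy above the reactant at its lowest located minimum in the gas phase is 33.7 kcal/mol at B3LYP-D3(BJ)/def2-SVP, 36.9 kcal/mol at M06-2X/6-311+G(d,p), 31.7 kcal/mol at PBE0-D3(BJ)/def2-SVP, 37.0 kcal/mol at ωB97X-D/def2-TZVP and 37.3 kcal/mol at ωB97M-V/def2-TZVP. As shifts, set against B3LYP-D3(BJ)/def2-SVP, PBE0-D3(BJ)/def2-SVP//B3LYP-D3(BJ)/def2-SVP lowers the barrier, counted from the reactant at its lowest located minimum, by 2.0 kcal/mol, both in electronic energy in the gas phase. By contrast, set against B3LYP-D3(BJ)/def2-SVP, M06-2X/6-311+G(d,p)//B3LYP-D3(BJ)/def2-SVP raises the barrier, counted from the reactant at its lowest located minimum, by 3.1 kcal/mol, both in electronic energy in the gas phase. Likewise, set against B3LYP-D3(BJ)/def2-SVP, ωB97X-D/def2-TZVP//B3LYP-D3(BJ)/def2-SVP raises the barrier, counted from the reactant at its lowest located minimum, by 3.3 kcal/mol, both in electronic energy in the gas phase.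

The medium comes at the end. For acetonitrile, going from the gas phase to the SMD (solvation model based on density) continuum model of acetonitrile at B3LYP-D3(BJ)/def2-SVP, in electronic energy, moves the barrier, counted from the reactant at its lowest located minimum, by 0.3 kcal/mol, which counts as about the same. For toluene, going from the gas phase to the SMD (solvation model based on density) continuum model of toluene at B3LYP-D3(BJ)/def2-SVP, in electronic energy, moves the barrier, counted from the reactant at its lowest located minimum, by 0.0 kcal/mol, which counts as about the same.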